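`C/[N+:4]([CH2-:3])=[CH:5]\[C:2](C)=O.C[C:6]#[CH:7]`

Which bonds between C3, C5, C6 and C7 have to be made, and which broken, in `C/[N+:4]([CH2-:3])=[CH:5]\[C:2](C)=O.C[C:6]#[CH:7]>>C[N:4]1[CH2:3][CH:7]=[C:6](C)[C@H:5]1[C:2](C)=O`?

As drawn, from left to right, this step is a 1,3-dipolar cycloaddition of an azomethine ylide to an alkyne.

Two bonds form: C5-C6 and C3-C7. No bond breaks outright as drawn. C6-C7, a triple bond in the alkyne, drops to a double bond. Each end of the alkyne takes one new partner, and each partner is an end of the ylide.

What does the ylide bring to these bonds? Its reacting part is a chain of three atoms: C3, N4 and C5. C3 is a methylene end with a formal negative charge. N4 carries the formal positive charge and a methyl group, and it is doubly bonded to C5. C5 bears one hydrogen and the acetyl group, attached through the carbonyl carbon C2, which keeps its oxygen and its methyl group.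

What does the alkyne bring? It has three carbon atoms. C7 is the terminal carbon and bears one hydrogen. C6 bears the methyl group. The two ends of the triple bond therefore differ, and the drawn product joins the methyl-bearing C6 to the acetyl-bearing C5, and the hydrogen-bearing C7 to the methylene end C3.

What is new in the product? It holds a five-membered ring with one nitrogen atom, and both formal charges are gone. N4 is now a neutral amine nitrogen with three single bonds. C5 is a stereocentre, bearing hydrogen and the acetyl group within the ring's frame. The one double bond of the ring joins C6 and C7.

On geometries from B3LYP-D3(BJ)/def2-SVP throughout: electronic energies in the gas phase, with barriers from the separated molecules. This step's barrier is 6.6 kcal/mol at M06-2X/def2-TZVP and 6.3 kcal/mol at ωB97M-V/def2-TZVP: it moves by -0.3 kcal/mol. Of its class 49 steps are computed alike: for them that move has a median of -0.6 kcal/mol, and eight of ten lie between -1.1 kcal/mol and -0.4 kcal/mol: this step lies over the upper end of that span. Add the class's median to a barrier at M06-2X/def2-TZVP: in eight of ten or more of these steps the sum lay within 0.5 kcal/mol of the barrier at ωB97M-V/def2-TZVP; on a next step of the class allow for as much. This step's own sum, 6.0 kcal/mol, misses its barrier at ωB97M-V/def2-TZVP by 0.3 kcal/mol: within the allowance.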